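`[C@@H:3](CC(c1c(cc(C(C)C)cc1)C(C)C)=O)(C(=O)NC1CCCCC1)[N:8]1[CH2:5][CH2:2][N:7]([CH2:6][CH2:1]1)[CH3:4]`

This molecule has a benzene ring, a cyclohexane ring and a piperazine ring, and they stand apart, with no fusion and no shared atom, each reaching C3 through its own link. The benzene ring bears isopropyl groups ortho and para to a ketone, and the ketone leads through a methylene to C3. C3 also holds an amide whose nitrogen carries the cyclohexane ring, and C3 is bonded directly to N8 of the piperazine ring. Here is the drawing:

`[C@@H:3](CC(c1c(cc(C(C)C)cc1)C(C)C)=O)(C(=O)NC1CCCCC1)[N:8]1[CH2:5][CH2:2][N:7]([CH2:6][CH2:1]1)[CH3:4]`

The moving part is the piperazine ring itself, C1-C6-N7-C2-C5-N8, with N8 bonded back to C1. N7 carries the methyl C4, and N8 carries C3 with everything beyond it. What happens here is a piperazine ring moving out of its chair. The chair is the one in which C4 on N7 is equatorial and C3 on N8 is axial. The energies and geometries stem from a neural network potential, OrbMol v2.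

The forecaster, with only the drawing and the motion to go on, began from a plain piperazine with tertiary nitrogens, reasoning that such a ring had fewer axial hydrogens than cyclohexane and, mistakenly, somewhat cheaper torsions around the nitrogens, though torsions around a tertiary amine nitrogen are in fact stiffer. It then judged this start a poor chair, with the heavily branched C3 axial on N8 and clashing with axial hydrogens across the ring. As energies counted from that strained minimum, it placed both the barrier and the end point below those of the unencumbered ring. It pictured N8 flattening a little as the ring twisted and C3 swinging outward, which released much of the strain early. The methyl C4 it took for a minor passenger, staying roughly pseudo-equatorial at little cost. It also let the amide hydrogen lean towards the lone pair on N8, a contact that it thought would largely survive and might even gain a little in the gas phase by reaching across to N7.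

All bonds stay in place from start to end, and C3 keeps its amide and its aroylmethyl arm throughout. The ring starts as a chair and ends as a twist-boat. Numbers mean gas-phase electronic energy, counted from the first minimum. The calculation puts a barrier of 12.2 kcal/mol between them. The barrier belongs to one initial conformer. The guess for the barrier, 9.0 kcal/mol, was 3.2 kcal/mol too low. The end lies 6.7 kcal/mol above the start. The twist-boat sits behind a return barrier of 5.5 kcal/mol. On the end minus the start the forecaster offered 4.0 kcal/mol, which is 2.7 kcal/mol too low. At the top of the barrier the ring's puckering amplitude comes to 0.59 Å; it is 0.56 Å in the chair and 0.76 Å in the twist-boat. The angle sum at N8 is about 335° in the chair, 335° at the top of the barrier and about 335° in the twist-boat. In the chair the angle sum at N7 is about 335°, at the top of the barrier 351°, in the twist-boat about 335°. The guess that N8 would flatten a little did not hold: at the top of the barrier it is N7 that flattens. The potential was fitted to ωB97M-V/def2-TZVPD. Whether this chair is the lower of the two was not computed. The other chair lies beyond this step and was not computed.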